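Bonds first, read off this drawing of a cyclobutanone carrying a benzyl carbamate, beside an iridium hydride complex: `O=C(OCc1ccccc1)[NH:6][C@@H]1CC[C:9]1=[O:7].[IrH+:3]<-1<-2<-3<-4<-5([N:5](CC[NH2:4]5)S(c5ccc(cc5)C)(=O)=[O:1])<-[cH]5[cH-]1[cH]2[cH]4[cH]35>>O=C(OCc1ccccc1)[NH:6][C@@H]1CC[C@H:9]1[OH:7].[Ir+:3]<-1<-2<-3<-45(<-[cH]6[cH]4[cH-]1[cH]3[cH]62)[N:5](S(c1ccc(C)cc1)(=O)=[O:1])CC[NH:4]5`. In the drawing C9-H3 and O7-H4 form, and Ir3-H3 and N4-H4 break. What happens here is the reduction of a carbonyl group by an iridium hydride and the amine bound beside it. The ketone carbon C9 holds O7 in a cyclobutane ring, and the ring carbon next to it carries the carbamate nitrogen with H6. At the start Ir3 holds cyclopentadienyl and a tosylated ethylenediamine. Coordinates and energies rest on OrbMol v2, which is a neural network potential. On the metal, the diamine is attached through N4, which holds H4, and through N5, which holds the sulfonyl group with O1, and H3 sits on Ir3 as the hydride. An arrow marks a ligand atom that lends electrons to the metal, and neighbouring carbons with arrows are held side-on as one unit. The whole is neutral, as the charges drawn on the metal and on its ring cancel. The two drawn molecules lie together as one complex at the start and at the end.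

The forecaster saw the drawing, the kind of step, the method and a note on the starting form, but no number. The forecaster read a hydride on the metal beside an acidic hydrogen on the amine, and pictured one concerted outer-sphere move in which neither ketone nor alcohol had to coordinate to iridium. It let hydride delivery lead, with the proton lagging a little or following almost at once. It credited the sulfonyl group with acidifying H4 and easing the developing amido form, while the plain cyclopentadienyl ring left the hydride only moderately strong. It reasoned that the strained ring made C9 unusually electrophilic, and that relief on the way to tetrahedral carbon promised an early saddle point and a modest barrier, even after giving up the hydrogen bonding of the starting complex. For the overall energy it took an ordinary ketone as roughly thermoneutral, then let strain relief and a hydrogen bond from the alcohol to the amido nitrogen tip this case downhill. At the saddle point it pictured H3 still far from C9 and only a little stretched away from the metal.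

Now the calculation. OrbMol v2 approximates ωB97M-V/def2-TZVPD, and a small network trained at that level on like steps corrected its electronic energies. The electronic energies contain no zero-point energy, while a hydrogen moves in this step. Barriers are counted from the first minimum, as gas-phase electronic energy. The path passes through a saddle point 24.2 kcal/mol above the start. One arrangement and conformer of the partners was followed, and a lower one may exist. The guess for the barrier, 9.0 kcal/mol, lay 15.2 kcal/mol too low. Counted from the start, the final form is 7.3 kcal/mol higher. That leaves a return barrier of 16.9 kcal/mol. The guess of -4.0 kcal/mol for end minus start turned out 11.3 kcal/mol too low.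

Now the geometry, starting with the overall picture. At the saddle point the hydride lies nearer to carbon than to the metal but still bridges both, and the proton is on the move. Track H3 first. At the outset Ir3-H3 is 1.58 Å, at the top 1.81 Å. At the top C9-H3 is 1.25 Å, at the finish 1.10 Å. The guess for C9-H3 at the transition state, 1.58 Å, proved 0.33 Å too long. For Ir3-H3 at the transition state the forecast was 1.71 Å, 0.10 Å too short. The angle Ir3-H3-C9 is 148° at the top. Then H4. N4-H4 goes from 1.02 Å at the outset to 1.23 Å at the top. At the finish O7-H4 stands at 0.97 Å. No length is given for O7-H4 in the transition state, where the method is less sure. At the top the angle N4-H4-O7 comes to 166°. The carbonyl unit comes next, with C9 and O7 attached throughout. O7-C9 is 1.20 Å at the outset, 1.30 Å at the top and 1.41 Å at the finish. Then the two nitrogens on the metal. At the top Ir3-N4 measures 2.08 Å; it is 2.13 Å at the outset and 1.91 Å at the finish. At the top Ir3-N5 measures 2.07 Å; it is 2.10 Å at the outset and 2.03 Å at the finish. Last, the side contact between the carbamate and the sulfonyl group. The contact H6···O1 runs from 1.9 Å through 2.5 Å at the top to 2.3 Å. The remaining steps of the cycle were left out.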